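Both channels share one pair of reactants, `[NH:2]=[CH2:9]` and `[H]/N=[C:7](/C)[O:6]C`. In `[CH2:9]=[NH:2]` a double bond joins N2 to C9. In `[H]/N=[C:7](/C)[O:6]C` C7 carries a methyl group, a double bond to nitrogen and O6 of a methoxy group. The channels also share one broken bond: C7-O6 breaks in each, and C7 and O6 each take a new partner from the other reactant. In each channel the reacting atoms form a ring of four atoms at the transition state.

Which new partners do they take? Channel 2 is drawn as `[NH:2]=[CH2:9].[H]/N=[C:7](/C)[O:6]C>>[H]/N=[C:7](/C)[CH2:9][NH:2][O:6]C`. Here C9-C7 forms and N2-O6 forms, C7-O6 breaks, and C9-N2 drops to a single bond. The product side is one molecule, `[H]/N=[C:7](/C)[CH2:9][NH:2][O:6]C`, in which C7 is bonded to C9 and O6 is bonded to N2.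

Channel 1 is drawn as `N=[CH2:9].[H]/N=[C:7](/C)[O:6]C>>[H]/N=[CH:9]\[O:6]C.[H]/N=[CH:7]/C`. Here C7-H9 forms and O6-C9 forms, while C9-H9 breaks and C7-O6 breaks. The product side is two molecules, `[H]/N=[CH:9]\[O:6]C` and `[H]/N=C/C`. The hydrogen H9 and the methoxy group have changed places between the two carbons.

That leaves three open questions. What does each saddle point look like? How high is each barrier? And what sets the two transition states apart?

What does the saddle point of channel 2 look like? Its ring of C7, O6, N2 and C9 has C9-C7 at 1.90 Å and N2-O6 at 1.98 Å and C7-O6 at 1.90 Å at the transition state of channel 2. By bond order is meant the Wiberg bond order in the IAO basis, at B3LYP-D3(BJ)/def2-SVP on the data set's geometries. On that measure, how far have these bonds changed? The three forming and breaking bonds have made 52% of their change in bond order on average at the transition state of channel 2.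

And the saddle point of channel 1? Its ring holds C7, O6, C9 and H9, and the optimised structure has C7-H9 at 1.37 Å and O6-C9 at 1.83 Å and C9-H9 at 1.28 Å and C7-O6 at 1.92 Å at the transition state of channel 1. On the same measure, the four forming and breaking bonds have made 48% of their change in bond order on average.

How high are the two barriers? The level is B3LYP-D3/TZVP in the gas phase and the energies are given in electronic energy, unless something else is named; a barrier is counted from the separate reactants, each as the data set optimised it on its own. The energies are the RGD1 data set's own, at B3LYP-D3/TZVP; the set assigned each saddle point to its reaction with a trained classifier and reports no path followed from any of them at a DFT level; bond orders and charges are ours, at B3LYP-D3(BJ)/def2-SVP on the data set's geometries. On the barriers of the two channels, going from channel 1 to channel 2 raises the barrier in electronic energy at B3LYP-D3/TZVP in the gas phase (above the separate reactants, each as the data set optimised it on its own) by 7.0 kcal/mol, from 74.3 kcal/mol to 81.3 kcal/mol. No winner is named among these channels: the data set holds further channels from this reactant that are not told here.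

What of the energy between the two sides of each reaction? Channel 2 joins its reactants into one molecule, and channel 1 exchanges two molecules for two others. In the calculation, the reaction energy in electronic energy at B3LYP-D3/TZVP in the gas phase (between the molecules of the two sides, each as the data set optimised it on its own) on channel 2, 20.1 kcal/mol, is higher than that on channel 1, -0.2 kcal/mol.

Where does each saddle point stand between its reactants and its products? The transition state is central in both channels.

How evenly have the changing bonds of each channel come? The synchronicity at the transition state of channel 1, 0.89, and that at the transition state of channel 2, 0.92, are about the same.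

Within channel 1, how do the four bonds stand against each other? On the two new bonds, at the transition state of channel 1, C7-H9 and O6-C9 are about equally far along. On the two bonds to H9, C9-H9 and C7-H9 are about equally far along at the transition state of channel 1. And the carbon-oxygen bond that breaks? Set against the new bonds, at the transition state of channel 1, C7-O6 is further along than C7-H9, and C7-O6 is further along than O6-C9 at the transition state of channel 1. Set against the other breaking bond, at the transition state of channel 1, C7-O6 is further along than C9-H9.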